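`Clc1ccc([C:11]2=[CH:9][CH2:10][CH:4]=[CH:3][CH2:8]2)cc1`

C8 carries H8 and stands next to C11, the ring carbon that bears the chlorophenyl group. C10 carries H10 and stands between C9 and C4. C11 and C9 are joined by a double bond, and so are C3 and C4. No other group sits on the ring.

The reaction as drawn is `Clc1ccc([C:11]2=[CH:9][CH2:10][CH:4]=[CH:3][CH2:8]2)cc1>>Clc1ccc(-[c:11]2[cH:9][cH:10][cH:4][cH:3][cH:8]2)cc1.[H][H]`.

As drawn, from left to right, this step is a loss of dihydrogen from a cyclohexa-1,4-diene to an arene.

H8 and H10 leave their carbons: the C8-H8 and H10-C10 bonds break, the H10-H8 bond forms, and the ring ends up as an arene bonded to the chlorophenyl group.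

What would one expect from these structures alone? The forecaster reasoned that forming the arene ring and the strong bond of dihydrogen would outweigh breaking two carbon-hydrogen bonds, which it mistook for ordinary ones, though both are doubly allylic. It expected a step that runs downhill. The forecaster thought the chlorophenyl group would stabilise both sides alike. For the climb, the forecaster reasoned that the two hydrogens would have to approach each other while both carbon-hydrogen bonds stretched, and that this would cost distortion. It thought the aryl group on C11 would do little to help.

How high is the climb?

The level is ωB97M-V/def2-TZVP//B3LYP-D3(BJ)/def2-SVP in the gas phase and the energies are given in electronic energy, unless something else is named; a barrier is counted from the reactant at its lowest located minimum.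

For this step the calculation arrives at a barrier in electronic energy above the reactant at its lowest located minimum at ωB97M-V/def2-TZVP//B3LYP-D3(BJ)/def2-SVP in the gas phase that comes to 49.2 kcal/mol.

The blind forecast of 44.0 kcal/mol for the barrier in electronic energy above the reactant at its lowest located minimum at ωB97M-V/def2-TZVP//B3LYP-D3(BJ)/def2-SVP in the gas phase lies 5.2 kcal/mol under the calculated value.

Does that number stay put when the bare electronic energy gives way to the other kinds of energy? First on the ladder stands a barrier in electronic energy with zero-point energy above the reactant at its lowest located minimum at ωB97M-V/def2-TZVP//B3LYP-D3(BJ)/def2-SVP in the gas phase that comes to 44.6 kcal/mol. Second comes a barrier in enthalpy above the reactant at its lowest located minimum at ωB97M-V/def2-TZVP//B3LYP-D3(BJ)/def2-SVP in the gas phase that comes to 44.1 kcal/mol.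

The free energy of activation is the difference in free energy between the saddle point and the reactant, the quantity that enters the rate of a step.

The ladder continues with a barrier in free energy (harmonic, 1 atm) above the reactant at its lowest located minimum at ωB97M-V/def2-TZVP//B3LYP-D3(BJ)/def2-SVP in the gas phase that comes to 45.4 kcal/mol. Beside it stands a barrier in free energy (harmonic, 1 M) above the reactant at its lowest located minimum at ωB97M-V/def2-TZVP//B3LYP-D3(BJ)/def2-SVP in the gas phase that comes to 45.4 kcal/mol. Another rung holds a barrier in free energy (low modes after Grimme, 1 atm) above the reactant at its lowest located minimum at ωB97M-V/def2-TZVP//B3LYP-D3(BJ)/def2-SVP in the gas phase that comes to 45.2 kcal/mol, and the last holds a barrier in free energy (low modes after Grimme, 1 M) above the reactant at its lowest located minimum at ωB97M-V/def2-TZVP//B3LYP-D3(BJ)/def2-SVP in the gas phase that comes to 45.2 kcal/mol.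

What happens when the geometries stay and the method of the single-point energy changes?

The barrier in electronic energy above the reactant at its lowest located minimum in the gas phase, always with the saddle point and the minima on both sides as optimised at B3LYP-D3(BJ)/def2-SVP, comes to 46.0 kcal/mol at B3LYP-D3(BJ)/def2-SVP, 48.5 kcal/mol at B3LYP-D3(BJ)/6-31G(d), 46.2 kcal/mol at B3LYP-D3(BJ)/def2-TZVP, 50.0 kcal/mol at M06-2X/6-311+G(d,p) and 49.2 kcal/mol at ωB97M-V/def2-TZVP.

Set against B3LYP-D3(BJ)/def2-SVP, B3LYP-D3(BJ)/6-31G(d)//B3LYP-D3(BJ)/def2-SVP raises the barrier, counted from the reactant at its lowest located minimum, by 2.5 kcal/mol, both in electronic energy in the gas phase.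

Set against B3LYP-D3(BJ)/def2-SVP, B3LYP-D3(BJ)/def2-TZVP//B3LYP-D3(BJ)/def2-SVP moves the barrier, counted from the reactant at its lowest located minimum, by 0.2 kcal/mol, which counts as about the same, both in electronic energy in the gas phase.

Finally, set against B3LYP-D3(BJ)/def2-SVP, M06-2X/6-311+G(d,p)//B3LYP-D3(BJ)/def2-SVP raises the barrier, counted from the reactant at its lowest located minimum, by 4.0 kcal/mol, both in electronic energy in the gas phase.

Where does the step lead? The path closes with a -0.6 kcal/mol reaction energy in electronic energy between the minima at the two ends of the path at ωB97M-V/def2-TZVP//B3LYP-D3(BJ)/def2-SVP in the gas phase. A second entry is a -2.9 kcal/mol reaction energy in electronic energy between the minima at the two ends of the path at B3LYP-D3(BJ)/def2-SVP in the gas phase. A third entry is a 0.6 kcal/mol reaction energy in electronic energy between the separate, relaxed molecules of the two sides at ωB97M-V/def2-TZVP//B3LYP-D3(BJ)/def2-SVP in the gas phase.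

The blind forecast of -30.0 kcal/mol for the reaction energy in electronic energy between the separate, relaxed molecules of the two sides at ωB97M-V/def2-TZVP//B3LYP-D3(BJ)/def2-SVP in the gas phase lies 30.6 kcal/mol under the calculated value.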